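Bonds to make, starting from `Cl/[CH:3]=[CH:1]/[CH:9]=[CH2:4]` and `C[C:6](C=O)=[CH2:7]`: C3 and C4, the two ends of the diene, each have to bond to one of C6 and C7, the doubly bonded carbons of the partner. Two pairings are open. In the one named ortho, C4-C7 and C3-C6 form, as drawn in `Cl/[CH:3]=[CH:1]/[CH:9]=[CH2:4].C[C:6](C=O)=[CH2:7]>>C[C@:6]1(C=O)[C@H:3](Cl)[CH:1]=[CH:9][CH2:4][CH2:7]1`. In the one named meta, C4-C6 and C3-C7 form, as drawn in `Cl/[CH:3]=[CH:1]/[CH:9]=[CH2:4].C[C:6](C=O)=[CH2:7]>>C[C@:6]1(C=O)[CH2:4][CH:9]=[CH:1][C@@H:3](Cl)[CH2:7]1`. With either pairing, C1-C3, C4-C9 and C6-C7 each drop to a single bond, while C9-C1 rises to a double bond.

Reading the drawn products: each is a ring of six carbons, with chlorine on C3 and both the methyl and the formyl group on C6. In the ortho products C3 and C6 are bonded to each other; in the meta products C7 stands between them.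

Each pairing then splits again by name. The reference group is the formyl group: endo has it pointing towards the diene's two inner carbons, exo away from them. That makes four paths with four drawn products: `C[C@@]1(C=O)CCC=C[C@H]1Cl` for exo ortho, `C[C@]1(C=O)CC=C[C@@H](Cl)C1` for endo meta, `C[C@]1(C=O)CC=C[C@H](Cl)C1` for exo meta and `C[C@]1(C=O)CCC=C[C@H]1Cl` for endo ortho.

Open points for later me. Which pairing comes out with the smaller barriers? Does exo against endo make any difference within a pairing? Of the two new bonds at each transition state, which has come further?

Definition to keep in view for all talk of bond progress: by bond order is meant the Wiberg bond order in the IAO basis, at B3LYP-D3(BJ)/def2-SVP. At the transition state the reacting atoms form a ring of six atoms on each path.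

Now path by path, up to the saddle points. Ortho pairing: the optimised structure has C4-C7 at 2.03 Å and C3-C6 at 2.67 Å at the transition state of the exo ortho path, and on average the two forming bonds stand at 33% of their change in bond order. Meta pairing: the calculation has C4-C6 at 2.49 Å and C3-C7 at 2.09 Å at the transition state of the endo meta path, and on average the two forming bonds stand at 34% of their change in bond order. Still meta: the computed geometry shows C4-C6 at 2.49 Å and C3-C7 at 2.09 Å at the transition state of the exo meta path, and on average the two forming bonds stand at 35% of their change in bond order. Back to ortho: the saddle point shows C4-C7 at 2.03 Å and C3-C6 at 2.67 Å at the transition state of the endo ortho path, and on average the two forming bonds stand at 32% of their change in bond order.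

Now the heights of these saddle points. What follows is electronic energy at ωB97M-V/def2-TZVP on geometries from B3LYP-D3(BJ)/def2-SVP in the gas phase, with each barrier counted from the separated molecules, wherever nothing else is named. The four barriers come out in rising order of the barrier in electronic energy above the separated molecules at ωB97M-V/def2-TZVP//B3LYP-D3(BJ)/def2-SVP in the gas phase: the endo ortho path, 18.6 kcal/mol, and the exo ortho path, 19.1 kcal/mol, about the same; the endo meta path, 20.5 kcal/mol, and the exo meta path, 20.7 kcal/mol, about the same.

Within the ortho pairing, the barrier in electronic energy above the separated molecules at ωB97M-V/def2-TZVP//B3LYP-D3(BJ)/def2-SVP in the gas phase of the endo ortho path and that of the exo ortho path lie 0.5 kcal/mol apart, which counts as about the same. For that pair, the endo ortho path and the exo ortho path lie too close to name a winner. Across the pairings, the barrier in electronic energy above the separated molecules at ωB97M-V/def2-TZVP//B3LYP-D3(BJ)/def2-SVP in the gas phase of the endo ortho path lies 1.9 kcal/mol below that of the endo meta path. Likewise, the barrier in electronic energy above the separated molecules at ωB97M-V/def2-TZVP//B3LYP-D3(BJ)/def2-SVP in the gas phase of the endo ortho path lies 2.1 kcal/mol below that of the exo meta path. The series spans a range of 2.1 kcal/mol between the lowest and the highest value of the barrier in electronic energy above the separated molecules at ωB97M-V/def2-TZVP//B3LYP-D3(BJ)/def2-SVP in the gas phase in the series.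

Back to the two new bonds on each path. At the transition state of the exo ortho path, C3-C6 is less advanced than C4-C7, and at the transition state of the endo meta path, C4-C6 is less advanced than C3-C7. C3-C7 is further along than C4-C6 at the transition state of the exo meta path, and at the transition state of the endo ortho path, C4-C7 is further along than C3-C6.

Synchronicity is the next thing to note down. The ortho pairing has a synchronicity of 0.58 at the transition state of the exo ortho path and a synchronicity of 0.53 at the transition state of the endo ortho path. The meta pairing has a synchronicity of 0.71 at the transition state of the endo meta path and a synchronicity of 0.73 at the transition state of the exo meta path.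

Where do these saddle points lie along the way from the separated molecules to the ring? The transition state is early in all four paths.

Last item for these notes, the product side. Past the transition states the four paths end in rising order of the reaction energy in electronic energy between the separate, relaxed molecules of the two sides at ωB97M-V/def2-TZVP//B3LYP-D3(BJ)/def2-SVP in the gas phase: the exo meta path, -44.2 kcal/mol, and the endo meta path, -43.9 kcal/mol, and the exo ortho path, -43.3 kcal/mol, and the endo ortho path, -43.2 kcal/mol, about the same.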